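Here is the drawing that the forecaster met: `C1CCC[NH+:9]1[C@@](C1=C[C@@H]2[C@@H](C(C)C)CC[C@]3([C@H]2C(OC1)=O)CO3)(OCC(F)(F)F)[O-:10].c1c[nH:3][c:4](=[O:8])cc1>>CC([C@H]1CC[C@@]2([C@H]3C(OCC([C@@](OCC(F)(F)F)([N:9]4CCCC4)[OH:10])=C[C@H]13)=O)OC2)C.c1ccc[n:3][c:4]1[OH:8]`. The forecaster thought of the charges before anything else. In the substrate, the carbon that carries O10 also carries N9 and the trifluoroethoxy group, with a minus on O10 and a plus on N9. Beside it lies the pyridone, with H3 on N3 and O8 doubly bonded to C4. Between the two sides of the drawing, O10-H3 forms and H9-O8 forms, while N9-H9 breaks and N3-H3 breaks. O8-C4 becomes a single bond. In kind, the step is a proton relay by way of 2-pyridone that turns a zwitterionic tetrahedral adduct into the neutral one.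

The forecaster reasoned that such charges would be very unstable in the gas phase. It thought the trifluoroethoxy group would only partly help the oxyanion. The forecaster concluded that cancelling the charges should release much energy, even after paying for the change of the pyridone into its hydroxy form, though it was probably mistaken to count that as a cost, since in the gas phase the free hydroxy form is slightly the more stable. It reasoned that a strongly downhill step through a well-organised ring should have an early, low barrier.

The two proton shifts were expected to differ. The forecaster judged the oxyanion the strongest base present, and it judged N3-H3 a fairly good acid. It expected H3 to move first and to stand mostly on O10 in the transition structure. The forecaster reasoned that H9 should move behind it, since O8 would become strongly basic only once H3 had left N3. The forecaster expected O10-H3 to be only slightly longer than a normal hydroxyl bond. It expected H9-O8 to be a long contact, with H9 mainly on N9.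

Now for the calculation. Behind both geometries and energies stands the neural network potential OrbMol v2. For the energies, barriers start from the minimum on the reactant side, in gas-phase free energy (Grimme's treatment of low modes, 1 atm and 298 K); in that minimum the molecules form one complex. The balance of the step is a reaction energy of -1.7 kcal/mol between the path's two minima, where the products remain together as one complex. At this level, and between those minima, the step releases less energy than the forecaster expected. The computation yields a 1.0 kcal/mol barrier. The blind guess of 3.0 kcal/mol for the barrier proved 2.0 kcal/mol too high. The start is one located arrangement of the partners, in one conformer, which need not be the lowest.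

Next come the protons, and the bonds that break are the place to begin. The reactant has N9-H9 at 1.05 Å at the path's reactant end and N3-H3 measuring 1.05 Å in the path's first minimum. At the saddle point, N3-H3 in the transition structure, 1.33 Å, is longer than N9-H9, 1.11 Å. Bond orders are of Wiberg's kind, by GFN2-xTB. On that scale the saddle point has N3-H3 with a bond order of 0.38 at the transition state and N9-H9 with a bond order of 0.67. In the pyridone, the same structure shows O8-C4 with a bond order of 1.38.

Now the new bonds. The hydroxyl group of the product gives the yardstick for one of them, with an O10-H3 separation of 0.99 Å at the path's product end. The saddle point has O10-H3 with a bond order of 0.48 in the transition structure, with an O10-H3 distance of 1.16 Å at the saddle point. The forecast of 1.12 Å for O10-H3 proved 0.04 Å too short.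

The other new bond belongs to the pyridone oxygen, and the product has H9-O8 measuring 1.01 Å at the path's end. At the transition state the calculation places H9-O8 with a bond order of 0.22 in the transition state, with an H9-O8 length of 1.45 Å at the transition state. The forecast of 1.40 Å for H9-O8 ended up 0.05 Å too short. The potential approximates ωB97M-V with def2-TZVPD. A correction fitted to DFT on steps of this kind lowered the energy of the saddle point by three tenths of a kcal/mol.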